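Let us look at what is on the board before we touch a single number. On the left we draw the nitrone `c1ccc([N+:1](=[CH2:8])[O-:6])cc1`. N1 carries a phenyl ring and a positive formal charge, O6 sits on N1 with a negative formal charge, and C8 is a methylene end with two hydrogens, joined to N1 by a double bond. Beside it we draw the alkyne `CCO[C:3]#[CH:4]`. Its two carbons differ: C3 bears the ethoxy group and C4 bears one hydrogen.

Now we look at the ends. The nitrone offers two termini, C8 and O6, and the alkyne offers two carbons, C3 and C4, so there are two ways to join them. Two bonds form either way, and a ring of five atoms closes, holding C8, N1, O6 and both alkyne carbons.

One way is the substituted carbon at carbon path, drawn as `c1ccc([N+:1](=[CH2:8])[O-:6])cc1.CCO[C:3]#[CH:4]>>CCO[C:3]1=[CH:4][O:6][N:1](c2ccccc2)[CH2:8]1`. Here C8-C3 and O6-C4 are the new bonds, and the product is `CCO[C:3]1=[CH:4][O:6][N:1](c2ccccc2)[CH2:8]1`, with the ethoxy-bearing carbon bound to C8. The other way is the substituted carbon at oxygen path, drawn as `c1ccc([N+:1](=[CH2:8])[O-:6])cc1.CCO[C:3]#[CH:4]>>CCO[C:3]1=[CH:4][CH2:8][N:1](c2ccccc2)[O:6]1`. Here C8-C4 and O6-C3 are the new bonds, and the product is `CCO[C:3]1=[CH:4][CH2:8][N:1](c2ccccc2)[O:6]1`, with the ethoxy-bearing carbon bound to O6. On both paths C8-N1 drops to a single bond and C3-C4 drops from a triple to a double bond.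

Which pairing would someone choose with only this drawing in hand? The forecaster reasoned that the ethoxy oxygen would push density from C3 onto C4 and make C4 the nucleophilic end. The forecaster judged that the nitrone would take up that density at C8, where its empty orbital should have the larger lobe. Matching large lobes should pair C8 with C4 and leave O6 to close onto C3. The forecaster argued that the charges should point the same way, with the negative O6 drawn to a positively polarised C3. The forecaster expected that the substituted carbon at oxygen path would have the lower barrier. The forecaster reasoned that the rival path would force C3 onto C8 against the polarisation. The forecaster guessed a size for the gap by which the rival path would lie above.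

Here the level is ωB97M-V/def2-TZVP//B3LYP-D3(BJ)/def2-SVP in the gas phase, energies are told in electronic energy and a barrier is measured from the separated molecules, save where something else is named. On the direction, the blind forecast that the substituted carbon at oxygen path would have the lower barrier holds: the barrier in electronic energy above the separated molecules at ωB97M-V/def2-TZVP//B3LYP-D3(BJ)/def2-SVP in the gas phase on the substituted carbon at carbon path, 11.0 kcal/mol, is higher than that on the substituted carbon at oxygen path, 8.0 kcal/mol. The blind forecast of 4.0 kcal/mol for the gap by which the substituted carbon at oxygen path would lie below the other, both barriers taken in electronic energy above the separated molecules at ωB97M-V/def2-TZVP//B3LYP-D3(BJ)/def2-SVP in the gas phase, came out 1.0 kcal/mol too large, which counts as a hit.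

We can write the outcome on the board in plain terms. The barrier in electronic energy above the separated molecules at ωB97M-V/def2-TZVP//B3LYP-D3(BJ)/def2-SVP in the gas phase of the substituted carbon at oxygen path lies 3.0 kcal/mol below that of the substituted carbon at carbon path, and the substituted carbon at oxygen path is favoured over the substituted carbon at carbon path, of the paths computed.

What do the two saddle points look like? On each path the reacting atoms form a ring of five atoms. Taking the paths in turn, the optimised structure has 2.16 Å for C8-C3 and 2.30 Å for O6-C4 at the transition state of the substituted carbon at carbon path. Its counterpart has 2.16 Å for C8-C4 and 2.49 Å for O6-C3 at the transition state of the substituted carbon at oxygen path.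

Next we want a scale for the progress of these bonds. The bond orders are of Wiberg's kind, in the IAO basis, at B3LYP-D3(BJ)/def2-SVP. The mean share of their change in bond order that the two forming bonds have made at the transition state of the substituted carbon at carbon path, 27%, and that at the transition state of the substituted carbon at oxygen path, 25%, are about the same. The transition state is early in both paths.

We can also ask how evenly the two new bonds share that progress. The synchronicity at the transition state of the substituted carbon at oxygen path, 0.68, is smaller than that at the transition state of the substituted carbon at carbon path, 0.82.

Then we turn to the ring products themselves. The reaction energy in electronic energy between the separate, relaxed molecules of the two sides at ωB97M-V/def2-TZVP//B3LYP-D3(BJ)/def2-SVP in the gas phase on the substituted carbon at oxygen path, -64.3 kcal/mol, is lower than that on the substituted carbon at carbon path, -57.2 kcal/mol.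

One more look at the barriers, now with the functional that supplied the geometries: the barrier in electronic energy above the separated molecules at B3LYP-D3(BJ)/def2-SVP in the gas phase on the substituted carbon at oxygen path, 1.8 kcal/mol, is lower than that on the substituted carbon at carbon path, 5.9 kcal/mol.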